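In `C[C:5](=[S:7])[O:4][c:1]1cccc(-c2cccc(C#N)c2)c1>>C[C:5]([S:7][c:1]1cccc(-c2cccc(C#N)c2)c1)=[O:4]`, the reactant's C5 bears a methyl group, a double bond to S7 and a single bond to O4, and O4 joins C5 to C1, a carbon of a benzene ring. The step drawn here, read from left to right, is a 1,3 shift of an aryl group from oxygen to sulfur in O-aryl thiono compounds.

S7 is bonded to C5 alone and stands three bonds from C1, along the chain through O4 and C5. C1 bears O4 and lies between two ring carbons that each carry a hydrogen atom. The ring's only other substituent stands meta to C1: a second benzene ring, joined by a single carbon-carbon bond. That second ring carries a cyano group, meta to the link between the rings. No reacting atom belongs to the second ring.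

Two bonds change at the aryl carbon: C1-S7 forms and C1-O4 breaks. At the other end of the chain, O4-C5 rises to a double bond and C5-S7 drops to a single bond. In the product, S7 bears two single bonds, one to C1 and one to C5, and O4 is bonded to C5 alone.

Electronic energies in the gas phase, barriers from the reactant at its lowest located minimum; both levels on geometries from B3LYP-D3(BJ)/def2-SVP. 46.2 kcal/mol at M06-2X/def2-TZVP, 43.4 kcal/mol at ωB97M-V/def2-TZVP: this step's barrier moves by -2.8 kcal/mol between the two. The moves of 253 steps computed alike in its class have the median -2.6 kcal/mol; eight of ten moves range from -2.8 kcal/mol to -2.4 kcal/mol: this step lies at the lower edge of that span. For a next step of this class computed alike, add the class's median to its barrier at M06-2X/def2-TZVP and allow 0.2 kcal/mol either way for the barrier at ωB97M-V/def2-TZVP: eight of ten or more of the steps counted came within the allowance. With no median added, this step's two barriers, 46.2 kcal/mol and 43.4 kcal/mol, are 2.8 kcal/mol apart; the class's median added gives a sum of 43.6 kcal/mol, 0.2 kcal/mol away: within the allowance. This step is itself among the 253 steps counted.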